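The forecaster pictured `CC(C)(C)[O-:5].Fc1ccc([CH2:1][Br:6])cc1>>CC(C)(C)[O:5][CH2:1]c1ccc(F)cc1.[Br-:6]` as O5 reaching C1 from the side opposite Br6. The step drawn here, read from left to right, is a bimolecular nucleophilic substitution of an alkyl halide by an anion. Partner A is `CC(C)(C)[O-:5]`, which bears O5, and partner B is `Fc1ccc([CH2:1][Br:6])cc1`, which bears C1 and Br6.

I read the drawings before anything else. O5 carries the formal negative charge and is bonded to a carbon with three methyl groups. C1 is a methylene carbon, joined to the ring and to Br6. The ring also bears a fluorine, para to C1. Two bonds change. O5-C1 forms. C1-Br6 breaks.

Now I walk through the forecaster's thinking, one step at a time. The forecaster reasoned that the ring would spread the partial charge at C1. The forecaster judged that bromide would leave readily. The forecaster expected the three methyl groups around O5 to raise the barrier somewhat. From these points it reasoned its way to one figure for the barrier above the complex. The forecaster expected a roughly synchronous displacement at this primary carbon. It thought C1-Br6 would be stretched beyond its normal length at the saddle point. It assumed O5-C1 would still stand beyond its final length there. It guessed a figure for each of the two lengths. The forecaster concluded that the transition state would be central.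

I leave the forecast here and open the calculation. I commit to one order of work: lengths, then bond orders, then charges, then orbitals, then energies.

I begin with the bond that breaks. The path opens with C1-Br6 measuring 2.02 Å at the reactant end of the path. The optimised transition state has C1-Br6 measuring 2.25 Å at the transition state. The forecast of 2.45 Å for C1-Br6 came out 0.20 Å too long.

Now the bond that forms. The product end of the path holds O5-C1 measuring 1.42 Å at the product end of the path. The transition state holds O5-C1 measuring 2.51 Å at the transition state. The forecast of 2.05 Å for O5-C1 came out 0.46 Å too short.

One check on the saddle point before I go on. The transition state has a single imaginary frequency of 248i cm-1. Of the stretching of the two forming and breaking bonds in the imaginary mode, O5-C1 makes up 55%.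

Next I want the bonding itself and the electrons. The bond orders are of Wiberg's kind, in the IAO basis and the charges are IAO charges, at B3LYP-D3(BJ)/ma-def2-SVP (with p functions on hydrogen). At the transition state I read O5-C1 with a bond order of 0.16 at the transition state and C1-Br6 with a bond order of 0.65. O5-C1 has made 17% of its change in bond order. Likewise, C1-Br6 has made 29% of its change in bond order. On average the two forming and breaking bonds stand at 23% of their change in bond order. The step has a synchronicity of 0.72 at the transition state. The blind forecast that the transition state would be central does not hold: the saddle point is early.

Now the charges, each beside its reactant value. At the attacking end I read a charge of -1.03 e on O5 at the reactant end of the path and a charge of -0.89 e on O5 at the transition state. At the leaving end I read a charge of -0.16 e on Br6 at the reactant end of the path and a charge of -0.43 e on Br6 at the transition state. Across the pair, partner A has given up 0.17 e of charge at the transition state, and partner B has taken up 0.17 e of charge at the transition state.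

I move on to the frontier orbitals of the two partners. Partner A has the HOMO of partner A at -4.8 eV at B3LYP-D3(BJ)/ma-def2-SVP (with p functions on hydrogen). Partner B has the LUMO of partner B at -1.5 eV at B3LYP-D3(BJ)/ma-def2-SVP (with p functions on hydrogen). Those two levels give me the pairing to compare with its opposite. The gap from the HOMO of partner B to the LUMO of partner A at B3LYP-D3(BJ)/ma-def2-SVP (with p functions on hydrogen), 7.3 eV, is larger than the gap from the HOMO of partner A to the LUMO of partner B at B3LYP-D3(BJ)/ma-def2-SVP (with p functions on hydrogen), 3.3 eV.

Energies are all that remain. I fix the convention now and keep to it. What follows is electronic energy at ωB97M-V/def2-TZVP on geometries from B3LYP-D3(BJ)/ma-def2-SVP (with p functions on hydrogen) in a conductor-like polarizable continuum model of acetonitrile wherever nothing else is named, with each barrier counted from the complex of the two partners; the geometries were optimised in that medium too.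

I start with the cost of bringing each partner into its shape at the transition state. The electronic distortion energy of partner A at B3LYP-D3(BJ)/ma-def2-SVP (with p functions on hydrogen) in a conductor-like polarizable continuum model of acetonitrile, 0.1 kcal/mol, is smaller than that of partner B, 4.3 kcal/mol. Against that cost stands an electronic interaction energy of -3.8 kcal/mol between the two distorted partners at the transition state at B3LYP-D3(BJ)/ma-def2-SVP (with p functions on hydrogen) in a conductor-like polarizable continuum model of acetonitrile.

I take the whole step next. The two ends of the path are separated by a -52.8 kcal/mol reaction energy in electronic energy between the minima at the two ends of the path at ωB97M-V/def2-TZVP//B3LYP-D3(BJ)/ma-def2-SVP (with p functions on hydrogen) in a conductor-like polarizable continuum model of acetonitrile.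

One number is left, the climb itself. The calculation arrives at a 5.1 kcal/mol barrier in electronic energy above the complex of the two partners at ωB97M-V/def2-TZVP//B3LYP-D3(BJ)/ma-def2-SVP (with p functions on hydrogen) in a conductor-like polarizable continuum model of acetonitrile. The blind forecast of 18.0 kcal/mol for the barrier in electronic energy above the complex of the two partners at ωB97M-V/def2-TZVP//B3LYP-D3(BJ)/ma-def2-SVP (with p functions on hydrogen) in a conductor-like polarizable continuum model of acetonitrile came out 12.9 kcal/mol too high.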